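On seeing `c12ccncc1cccc2S(NCC[N:4](CCC[CH2:1][Br:5])CCC)(=O)=O>>S(=O)(NCC[N+:4]1(CCC)CCC[CH2:1]1)(c1c2ccncc2ccc1)=O.[Br-:5]`, the forecaster thought that two neutral ends would become separated charges. As drawn, the step is a displacement of bromide by an amine of the same chain, which closes a ring. I read the drawing for myself before anything else. N4 carries three arms: a propyl group, an ethyl arm ending in the sulfonamide nitrogen, and a four-carbon chain. C1 is the terminal carbon of that chain and holds Br5. N4-C1 forms and C1-Br5 breaks. The product has a five-membered ring around a positive nitrogen, and bromide stands apart as an anion. Good, that much is fixed.

Now I follow the forecast. The forecaster reasoned that this separation of charge would push the barrier up. It thought that several features would pull the barrier back down. C1 should be open to attack as a primary carbon. Bromide should leave well. The amine should be a reasonably good attacker. The forecaster judged that closing a five-membered ring would cost little. It thought that the acidic sulfonamide hydrogen could reach the departing bromide and help further. Then the lengths. The forecaster reasoned that separating the charges would demand real stretching of C1-Br5. It expected N4-C1 to be fairly short at the transition state.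

Now I leave the forecast and turn to the calculation. The source of both geometries and energies is OrbMol v2 (a neural network potential). One convention first: barriers start from the starting minimum, as gas-phase free energy (low modes treated after Grimme, at 298 K and 1 atm), save where noted.

How large is the barrier? The calculation arrives at a 27.7 kcal/mol barrier. The blind guess of 21.0 kcal/mol for the barrier ended up 6.7 kcal/mol too low. And the balance between reactant and product? Next comes a 3.9 kcal/mol reaction energy, between the two end minima, where the products stay together as an ion pair. The path began from a single starting conformer.

Now the bonds, one picture at a time. For comparison I take C1-Br5 measuring 1.96 Å at the path's start. I pair it with an N4-C1 distance of 1.53 Å in the path's last minimum. Bond orders are Wiberg's, by GFN2-xTB. How far have the two bonds come at the saddle point? I read an N4-C1 bond order of 0.35 at the saddle point, beside a C1-Br5 bond order of 0.53. For the side of the bromine I have C1-Br5 at 2.52 Å at the transition state. The forecast of 2.60 Å for C1-Br5 came out 0.08 Å too long. The side of the nitrogen shows N4-C1 at 2.01 Å in the transition structure. The guess of 2.05 Å for N4-C1 was 0.04 Å too long. The potential approximates ωB97M-V with def2-TZVPD. The uphill reaction energy belongs to the gas phase. A polar solvent stabilises the ammonium and bromide ions, and there such a ring closure runs downhill.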